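The bonds to make and break come straight from the drawing, `F[C:4](=[CH2:6])[CH:2]=[O:1].C/[CH:3]=[CH:9]\c1cc(F)cc(F)c1>>C[C@H:3]1[CH2:6][C:4](F)=[CH:2][O:1][C@H:9]1c1cc(F)cc(F)c1`. Two bonds form, C6-C3 and O1-C9. Nothing in the drawing comes apart outright. C6-C4 drops to a single bond, C2-O1 drops to a single bond and C3-C9 drops to a single bond, while C4-C2 rises to a double bond. C6 is the methylene end of the fluorinated partner and O1 is its aldehyde oxygen. C3 carries the methyl group and C9 carries the difluorophenyl ring. The drawn product has a six-membered ring of O1, C2, C4, C6, C3 and C9, with the fluorine still on C4.

The step drawn here, read from left to right, is a hetero-Diels-Alder reaction of a heterodiene with an alkene.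

At the saddle point the reacting atoms form a ring of six atoms, and the arrangement is endo, with methyl as the reference group. The saddle point and the minima on both sides were optimised at B3LYP-D3(BJ)/def2-SVP. Every other level here is a single point on those geometries. What does each of those levels do to the barrier of this one saddle point? How high is the barrier then, level by level? And what becomes of the reaction energy?

Before any energy, the ground rules: the level is B3LYP-D3(BJ)/def2-SVP in the gas phase, the energies are given in electronic energy and a barrier is counted from the separated molecules, unless something else is named.

Take first the level that carries the same functional name as the geometry's own. Set against B3LYP-D3(BJ)/def2-SVP, B3LYP/6-31G(d)//B3LYP-D3(BJ)/def2-SVP raises the barrier, counted from the separated molecules, by 9.2 kcal/mol (this shift includes the effect of dropping the dispersion correction); both barriers are in electronic energy in the gas phase. Next comes the level that has the same dispersion term in its name. Set against B3LYP-D3(BJ)/def2-SVP, PBE0-D3(BJ)/def2-TZVP//B3LYP-D3(BJ)/def2-SVP raises the barrier, counted from the separated molecules, by 2.1 kcal/mol; both barriers are in electronic energy in the gas phase. The remaining two levels share a basis set name. For the first of them, set against B3LYP-D3(BJ)/def2-SVP, M06-2X/6-311+G(d,p)//B3LYP-D3(BJ)/def2-SVP raises the barrier, counted from the separated molecules, by 6.8 kcal/mol; both barriers are in electronic energy in the gas phase. For the second, set against B3LYP-D3(BJ)/def2-SVP, ωB97X-D/6-311+G(d,p)//B3LYP-D3(BJ)/def2-SVP raises the barrier, counted from the separated molecules, by 7.4 kcal/mol; both barriers are in electronic energy in the gas phase.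

Now the barriers themselves, in the same order of levels. The starting value is a barrier of 16.3 kcal/mol above the separated molecules, in electronic energy at B3LYP-D3(BJ)/def2-SVP in the gas phase. The single points open with a barrier of 25.5 kcal/mol above the separated molecules, in electronic energy at B3LYP/6-31G(d)//B3LYP-D3(BJ)/def2-SVP in the gas phase. Then comes a barrier of 18.4 kcal/mol above the separated molecules, in electronic energy at PBE0-D3(BJ)/def2-TZVP//B3LYP-D3(BJ)/def2-SVP in the gas phase. The third single point yields a barrier of 23.1 kcal/mol above the separated molecules, in electronic energy at M06-2X/6-311+G(d,p)//B3LYP-D3(BJ)/def2-SVP in the gas phase. The fourth yields a barrier of 23.7 kcal/mol above the separated molecules, in electronic energy at ωB97X-D/6-311+G(d,p)//B3LYP-D3(BJ)/def2-SVP in the gas phase.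

That leaves the two ends of the path, reactants and ring product, again in the same order. The calculation starts with a -29.4 kcal/mol reaction energy between the separate, relaxed molecules of the two sides, in electronic energy at B3LYP-D3(BJ)/def2-SVP in the gas phase. The single points open with a -20.8 kcal/mol reaction energy between the separate, relaxed molecules of the two sides, in electronic energy at B3LYP/6-31G(d)//B3LYP-D3(BJ)/def2-SVP in the gas phase. Then comes a -32.9 kcal/mol reaction energy between the separate, relaxed molecules of the two sides, in electronic energy at PBE0-D3(BJ)/def2-TZVP//B3LYP-D3(BJ)/def2-SVP in the gas phase. The third single point yields a -32.0 kcal/mol reaction energy between the separate, relaxed molecules of the two sides, in electronic energy at M06-2X/6-311+G(d,p)//B3LYP-D3(BJ)/def2-SVP in the gas phase. The fourth yields a -29.9 kcal/mol reaction energy between the separate, relaxed molecules of the two sides, in electronic energy at ωB97X-D/6-311+G(d,p)//B3LYP-D3(BJ)/def2-SVP in the gas phase.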